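Let us start with what the drawing tells us. One partner is `[O-:9][N+:7]#[C:3]Cl`, a chain of three reacting atoms: C3 carries the chlorine and is triply bonded to N7, N7 bears the formal positive charge, and O9 at the far end bears the formal negative charge. The other partner is `O=C1C=CC(=O)[C:6](F)=[CH:8]1`, a six-membered ring with two carbonyl groups and two carbon-carbon double bonds. We are interested in the double bond C6-C8. C6 carries the fluorine and sits next to one carbonyl carbon; C8 carries a hydrogen and sits next to the other carbonyl carbon.

Now we join them up. The product is `O=C1C=CC(=O)[C@:6]2(F)[C:3](Cl)=[N:7][O:9][C@H:8]12`. C3-C6 forms, and O9-C8 forms. C3-N7 drops to a double bond, and C6-C8 drops to a single bond. At the saddle point the reacting atoms C3, N7, O9, C8 and C6 make a ring of five atoms. In the product, C6 holds the fluorine, the new bond to C3, a carbonyl carbon and C8, so it has four different neighbours and no hydrogen.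

The saddle point and the minima on both sides are optimised at B3LYP-D3(BJ)/def2-SVP, and every other level we write up is a single point on those structures. What do we want to know? How high is the barrier at the level of the optimisation? What does each other level make of it? How large is the energy of reaction at each of them?

Before any number goes on the board, we fix the convention: barriers are counted from the separated molecules; unless something else is named they are given in electronic energy, in the gas phase, at B3LYP-D3(BJ)/def2-SVP.

For the climb to the saddle point, with the saddle point and the minima on both sides kept as optimised at B3LYP-D3(BJ)/def2-SVP, the barrier in electronic energy above the separated molecules in the gas phase comes to 5.2 kcal/mol at B3LYP-D3(BJ)/def2-SVP, 11.2 kcal/mol at B3LYP/6-31G(d), 5.7 kcal/mol at PBE0-D3(BJ)/def2-SVP and 10.3 kcal/mol at ωB97X-D/def2-SVP.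

Next column, the reaction energies. At the level of the optimisation we write a -38.0 kcal/mol reaction energy in electronic energy between the separate, relaxed molecules of the two sides at B3LYP-D3(BJ)/def2-SVP in the gas phase. Beside it goes a -36.1 kcal/mol reaction energy in electronic energy between the separate, relaxed molecules of the two sides at B3LYP/6-31G(d)//B3LYP-D3(BJ)/def2-SVP in the gas phase. Then comes a -43.8 kcal/mol reaction energy in electronic energy between the separate, relaxed molecules of the two sides at PBE0-D3(BJ)/def2-SVP//B3LYP-D3(BJ)/def2-SVP in the gas phase. The fourth entry is a -44.0 kcal/mol reaction energy in electronic energy between the separate, relaxed molecules of the two sides at ωB97X-D/def2-SVP//B3LYP-D3(BJ)/def2-SVP in the gas phase.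

Now the shifts of the barrier against the level of the optimisation, in that same order. In electronic energy in the gas phase, the change from B3LYP-D3(BJ)/def2-SVP to B3LYP/6-31G(d)//B3LYP-D3(BJ)/def2-SVP raises the barrier, counted from the separated molecules, by 5.9 kcal/mol. In electronic energy in the gas phase, the change from B3LYP-D3(BJ)/def2-SVP to PBE0-D3(BJ)/def2-SVP//B3LYP-D3(BJ)/def2-SVP moves the barrier, counted from the separated molecules, by 0.4 kcal/mol, which counts as about the same. In electronic energy in the gas phase, the change from B3LYP-D3(BJ)/def2-SVP to ωB97X-D/def2-SVP//B3LYP-D3(BJ)/def2-SVP raises the barrier, counted from the separated molecules, by 5.1 kcal/mol.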